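Let us put the structures on the board and read them slowly. Here is the step as drawn: `COC(OC)c1cc[c:8]([O:6][C:9](SC)=[S:2])cc1>>COC(OC)c1cc[c:8]([S:2][C:9](SC)=[O:6])cc1`.

On the left, C8 is a carbon of a benzene ring, and it carries O6. At the opposite corner of that ring stands a dimethoxymethyl group, a carbon with two methoxy groups and one hydrogen on it. That group looks the same on both sides of the arrow. O6 is joined on its other side to C9. C9 carries three neighbours: O6, a methylthio group, and S2, to which it is double-bonded. So the chain of reacting atoms runs C8, O6, C9, S2, and the methylthio group stays on C9 on both sides of the arrow. On the right, C8 carries S2, and C9 is double-bonded to O6.

The step drawn here, read from left to right, is a 1,3 shift of an aryl group from oxygen to sulfur in O-aryl thiono compounds.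

At C8 the drawing asks for one new bond and one lost bond: C8-S2 forms and C8-O6 breaks. At C9 the drawing shows a swap of partners for the double bond: O6-C9 rises to a double bond and C9-S2 drops to a single bond. Two things stand open for us on this board: where the transition state lies on the way, and how high it stands.

We need our conventions for bonds and for energies. The bond orders are of Wiberg's kind, in the IAO basis. The setting, unless another is named: electronic energy, B3LYP-D3(BJ)/def2-SVP, the gas phase, with a barrier measured from the minimum at the reactant end of the path. The path has a single stage.

We follow that path from the reactant end. Look at C8 and the two atoms it deals with, O6 and S2. 25% into the stretch of the path in which the bonds change, the electronic energy at B3LYP-D3(BJ)/def2-SVP in the gas phase stands at 31.8 kcal/mol above the minimum at the reactant end of the path; C8-S2 is 2.45 Å long (bond order 0.21), C8-O6 is 1.65 Å long (0.73).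

Now take the chain C8, O6, C9, S2 as a whole: where does the transition state lie? 47% of the stretch of the path in which the bonds change lies before the transition state. Judged by how far the bond changes have come at the transition state, 53% on average (under 40% early, over 60% late), the transition state is central; the per cent of the stretch says where it lies on the way, which is another measure.

And how high does that saddle stand? The climb comes out as a barrier of 40.4 kcal/mol above the minimum at the reactant end of the path, in electronic energy at B3LYP-D3(BJ)/def2-SVP in the gas phase. Beside it stands a barrier of 41.9 kcal/mol above the minimum at the reactant end of the path, in electronic energy at ωB97M-V/def2-TZVP//B3LYP-D3(BJ)/def2-SVP in the gas phase.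

Now we go to C8 again, on the other side of the saddle, with S2 and O6 still the atoms to watch. 100% into the stretch of the path in which the bonds change, the electronic energy at B3LYP-D3(BJ)/def2-SVP in the gas phase stands at 11.2 kcal/mol above the minimum at the reactant end of the path; C8-S2 is 1.97 Å long (bond order 0.94), C8-O6 is 2.30 Å long (0.03).

The path goes on beyond the point at 100% of that stretch: the energy there is still 24.6 kcal/mol above the minimum at the product end of the path. The calculation gives a reaction energy that comes to -13.4 kcal/mol between the minima at the two ends of the path, in electronic energy at B3LYP-D3(BJ)/def2-SVP in the gas phase.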